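`CS[C:4](=[S:1])[O:2][C@H:8](CCOC(C)=O)[CH3:3]`

Start with the drawing, the way you would at the bench. C8 is a secondary carbon: it carries O2, a hydrogen, the methyl carbon C3 and a two-carbon chain that ends in an ester group. O2 links C8 to C4, and C4 also carries the sulfur S1 and a methylthio group. H3 sits on C3.

The reaction as drawn is `CS[C:4](=[S:1])[O:2][C@H:8](CCOC(C)=O)[CH3:3]>>CS[C:4]([SH:1])=[O:2].CC(=O)OCC[CH:8]=[CH2:3]`.

The step drawn here, read from left to right, is a Chugaev elimination.

H3-S1 forms, while H3-C3 and C8-O2 break. C3-C8 rises to a double bond, O2-C4 rises to a double bond, and C4-S1 drops to a single bond. The reacting atoms form a ring of six atoms at the transition state.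

The forecaster reasoned that the forming H3-S1 bond would be weak, and that this would keep the barrier up. The forecaster thought the secondary carbon C8 would bring the barrier down slightly. For the overall energy, the forecaster reasoned that trading a carbon-sulfur double bond for a carbon-oxygen double bond would be strongly favourable. It expected that gain to offset the weaker bonds formed elsewhere and leave the reaction exothermic.

Now for real figures: the level is ωB97M-V/def2-TZVP//B3LYP-D3(BJ)/def2-SVP in the gas phase and the energies are given in electronic energy, unless something else is named; a barrier is counted from the reactant at its lowest located minimum. The climb to the saddle point comes to a barrier of 43.2 kcal/mol in electronic energy above the reactant at its lowest located minimum at ωB97M-V/def2-TZVP//B3LYP-D3(BJ)/def2-SVP in the gas phase. The blind forecast of 34.0 kcal/mol for the barrier in electronic energy above the reactant at its lowest located minimum at ωB97M-V/def2-TZVP//B3LYP-D3(BJ)/def2-SVP in the gas phase came out 9.2 kcal/mol too low.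

Zero-point energy is the vibrational energy that a molecule keeps even at absolute zero. Including it gives a barrier of 38.8 kcal/mol in electronic energy with zero-point energy above the reactant at its lowest located minimum at ωB97M-V/def2-TZVP//B3LYP-D3(BJ)/def2-SVP in the gas phase. Enthalpy comes next, with a barrier of 38.8 kcal/mol in enthalpy above the reactant at its lowest located minimum at ωB97M-V/def2-TZVP//B3LYP-D3(BJ)/def2-SVP in the gas phase. For free energy, the calculation has a barrier of 38.6 kcal/mol in free energy (harmonic, 1 atm) above the reactant at its lowest located minimum at ωB97M-V/def2-TZVP//B3LYP-D3(BJ)/def2-SVP in the gas phase. Put as a shift, going from electronic energy to free energy (harmonic, 1 atm) at B3LYP-D3(BJ)/def2-SVP in the gas phase lowers the barrier, counted from the reactant at its lowest located minimum, by 4.6 kcal/mol. A separate treatment of the low modes gives a barrier of 38.8 kcal/mol in free energy (low modes after Grimme, 1 atm) above the reactant at its lowest located minimum at ωB97M-V/def2-TZVP//B3LYP-D3(BJ)/def2-SVP in the gas phase. Changing the standard state gives a barrier of 38.6 kcal/mol in free energy (harmonic, 1 M) above the reactant at its lowest located minimum at ωB97M-V/def2-TZVP//B3LYP-D3(BJ)/def2-SVP in the gas phase. With both changes in place, the figure is a barrier of 38.8 kcal/mol in free energy (low modes after Grimme, 1 M) above the reactant at its lowest located minimum at ωB97M-V/def2-TZVP//B3LYP-D3(BJ)/def2-SVP in the gas phase.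

The starting point of the count can change too. The path has a minimum of its own at the reactant end, and from there the climb comes to a barrier of 40.1 kcal/mol in electronic energy above the minimum at the reactant end of the path at ωB97M-V/def2-TZVP//B3LYP-D3(BJ)/def2-SVP in the gas phase.

Now to where the step leads. The path has a reaction energy in electronic energy between the minima at the two ends of the path at ωB97M-V/def2-TZVP//B3LYP-D3(BJ)/def2-SVP in the gas phase that comes to 5.5 kcal/mol. The geometry method gives a reaction energy in electronic energy between the minima at the two ends of the path at B3LYP-D3(BJ)/def2-SVP in the gas phase that comes to 6.4 kcal/mol. The two sides show a reaction energy in electronic energy between the separate, relaxed molecules of the two sides at ωB97M-V/def2-TZVP//B3LYP-D3(BJ)/def2-SVP in the gas phase that comes to 17.4 kcal/mol. The blind forecast of -8.0 kcal/mol for the reaction energy in electronic energy between the separate, relaxed molecules of the two sides at ωB97M-V/def2-TZVP//B3LYP-D3(BJ)/def2-SVP in the gas phase came out 25.4 kcal/mol too low.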